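The forecaster could see the two drawn sides of the step, `C[CH:5]([OH:9])[CH:2](C)C[N:4]=[O:3]>>C[CH:5]=[O:9].C[CH:2]1C[N:4]1[OH:3]`, the list of bonds that change, and the method to be used. It saw no geometry of the saddle point, no energy and no bond order.

What do the structures say by themselves? In `C[CH:5]([OH:9])[CH:2](C)C[N:4]=[O:3]` the hydroxyl group sits on C5, and C5 is bonded to C2. C2 carries a methyl group and a methylene group that leads on to the nitroso nitrogen N4. On the product side stand `C[CH:5]=[O:9]` and `C[CH:2]1C[N:4]1[OH:3]`. To get there, O3-H9 forms and C2-N4 forms, while O9-H9 breaks and C5-C2 breaks. C5-O9 rises to a double bond and N4-O3 drops to a single bond. The new link from C2 to N4 closes a ring of three atoms in the second product. The reacting atoms C2, N4, O3, H9, O9 and C5 form a ring of six atoms at the transition state.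

How did the forecaster reason from this? The forecaster pictured all these changes as happening in a single cyclic transfer. It reasoned that the closure of the small ring would govern the step. The forecaster argued that the exchange of bonds should leave the products above the reactant in energy, so the transition state should lie late. The hydrogen was expected to be close to O3 by then. The forecaster thought that small rings close late along a path, so C2-N4 should still be long at the saddle point. The barrier was expected to be that of a demanding fragmentation.

How long is the ring-closing bond at the saddle point? The optimised structure has a C2-N4 distance of 2.02 Å at the transition state, set against a C2-N4 distance of 1.48 Å at the product end of the path. On this length, the blind forecast of 2.05 Å for C2-N4 at the transition state is 0.03 Å longer than the calculated value and counts as a hit.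

Where is the hydrogen? It is found with an O3-H9 distance of 1.32 Å and an O9-H9 distance of 1.11 Å. The forecast of 1.15 Å for O3-H9 is 0.17 Å shorter than the calculated value.

What of the carbon-carbon bond? The calculation places it at a C5-C2 distance of 2.46 Å, having started from a C5-C2 distance of 1.55 Å at the reactant end of the path.

How high is the climb? A convention comes before the energies: unless something else is named, an energy here is an electronic energy at ωB97M-V/def2-TZVP on geometries from B3LYP-D3(BJ)/def2-SVP in the gas phase, and a barrier is counted from the minimum at the reactant end of the path. Two other functionals were applied to the same structures, and they yield a barrier of 52.1 kcal/mol in electronic energy above the minimum at the reactant end of the path at B3LYP-D3(BJ)/def2-SVP in the gas phase and a barrier of 59.2 kcal/mol in electronic energy above the minimum at the reactant end of the path at M06-2X/def2-TZVP//B3LYP-D3(BJ)/def2-SVP in the gas phase. The reference functional returns a barrier of 61.2 kcal/mol in electronic energy above the minimum at the reactant end of the path at ωB97M-V/def2-TZVP//B3LYP-D3(BJ)/def2-SVP in the gas phase. For this height, the blind forecast of 42.0 kcal/mol for the barrier in electronic energy above the minimum at the reactant end of the path at ωB97M-V/def2-TZVP//B3LYP-D3(BJ)/def2-SVP in the gas phase lies 19.2 kcal/mol under the calculated value.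

How far have the bonds come at the saddle point? A word on the measures: the bond orders are of Wiberg's kind, in the IAO basis and the charges are IAO charges, at B3LYP-D3(BJ)/def2-SVP. For the bond to acetaldehyde, C5-C2 has made 69% of its change in bond order at the transition state, and for the ring closure, C2-N4 has made 43% of its change in bond order. For the two bonds to hydrogen, O3-H9 has made 41% of its change in bond order and O9-H9 has made 38% of its change in bond order. Over all of them, the four forming and breaking bonds have made 48% of their change in bond order on average. As to the position along the path, the blind forecast that the transition state would be late does not hold: the transition state is central.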